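Note to self, for when this comes up again. Start at the reactant end of the path, with no bond yet changing: `CO[c:4]1[cH:6][cH:7]c(=O)o[cH:9]1.CO[C:3]#[C:5]C>>CO[C:4]1=[CH:6][C@@H:7]2C(=O)O[C@H:9]1[C:3](OC)=[C:5]2C`. The step drawn here, read from left to right, is a Diels-Alder reaction of a 2-pyrone with an alkyne.

The pyrone comes up for inspection now. `CO[c:4]1[cH:6][cH:7]c(=O)o[cH:9]1` is a six-membered ring of five carbons and one oxygen, with a carbonyl group on a carbon beside that ring oxygen. Going round the other way from the ring oxygen: C9, which carries a hydrogen; C4, which carries the methoxy group; C6 and C7, each with a hydrogen; then the carbonyl carbon, and back at the ring oxygen. Written with localised bonds, the ring has its double bonds at C4-C9 and C7-C6, with C6-C4 the single bond between them, so C9, C4, C6 and C7 make up the diene, with C7 and C9 as its ends.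

The other molecule, `C[C:5]#[C:3]OC`, is the alkyne. C3 and C5 are joined by the triple bond; C3 carries a methoxy group and C5 a methyl group.

Now the connections. Two bonds form: C7-C5 and C9-C3. No bond breaks. The methyl-bearing alkyne carbon goes onto the diene end beside the carbonyl carbon, and the methoxy-bearing alkyne carbon goes onto the diene end bonded to the ring oxygen. C6-C4 rises to a double bond. C7-C6 drops to a single bond, and C4-C9 drops to a single bond. C5-C3, a triple bond in the alkyne, is a double bond in the product, `COC1=C[C@@H]2C(=O)O[C@H]1C(OC)=C2C`.

In that product, C7 and C9 are the bridgeheads, each still carrying its hydrogen, and three bridges of two atoms each link them: C6 and C4 with their double bond, C5 and C3 with theirs, and the ester unit of carbonyl carbon and oxygen.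

What sits where at the new bonds, as drawn: C9 has the ring oxygen on it, and its carbon neighbours in the product are C4 and C3, each with a methoxy group. C7 has the carbonyl carbon on it, and its other carbon neighbours in the product are C6, with a hydrogen, and C5, with the methyl group.

A bond's progress is the share made of its change in Wiberg bond order from end to end of the path; the energies, electronic, in the gas phase, at B3LYP-D3(BJ)/def2-SVP, count from the complex of the two partners. The step has a barrier of 23.6 kcal/mol and a reaction energy of -33.4 kcal/mol. The saddle point in numbers: C7-C5 3.14 Å (bond order 0.13) and C9-C3 1.85 Å (bond order 0.51). There the two forming bonds have come 33% of their way on the mean; in its class, 234 steps computed alike, the median is 33% and eight of ten lie between 31% and 35%: this step lies inside that span. These steps split at their median reaction energy, -32.0 kcal/mol: the more downhill half has its saddle points at a median of 32%, the other half at 34%: in this class the bonds have come less far at the saddle points of the more downhill steps; this step is of the more downhill half. Beside two other classes computed alike, from the most downhill on, each with its median reaction energy and the median of how far the bonds have come at its saddle points: 223 steps of the kind a Curtius rearrangement: -47.6 kcal/mol, 34%; this step's own class, 234 steps: -32.0 kcal/mol, 33%; 322 steps of the kind a loss of carbon monoxide from a furan-2,3-dione to an alpha-oxoketene: +19.0 kcal/mol, 68%. Within 2 points of the median of this step's class: there lie eight of ten or more of its steps, and so much a next step of the class has to allow for; less far the more downhill that next step is. At the more reliable ωB97M-V/def2-TZVP the median reaction energy for the Curtius rearrangement would be about -56 kcal/mol in place of -47.6 kcal/mol.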